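The bond that has to be made in `C[C:5](=O)[O:4][CH:9]1CC[CH:6]1N>>C[C:5](=O)[CH:6](N)CC[CH:9]=[O:4]` is C6-C5, which forms. C6-C9 and C5-O4 break. The bonds that change in this step: a carbon-carbon bond forms, a carbon-carbon bond breaks, a carbon-oxygen bond breaks and a carbon-oxygen single bond becomes a double bond; the members of its class, steps that start from one molecule, drawn from two public data sets and recomputed here, share this pattern. For the class it counts which bonds change and which of them share an atom, nothing else in the molecule; no member has more than 10 non-hydrogen atoms.

The reactant is a cyclobutane bearing two substituents on neighbouring ring carbons, C9 and C6; the other two ring atoms are methylene carbons. C9 carries one hydrogen and the ester oxygen O4, which is bonded to the acyl carbon C5, and C5 bears a carbonyl oxygen and a methyl group. C6 carries one hydrogen and an amino group. C6-C9 is the ring bond between these two substituted carbons, and its loss opens the ring. C5-O4 is the single bond between the acyl carbon and the ester oxygen. C9-O4 rises to a double bond, and the acyl group passes from O4 to C6. At the saddle point the reacting atoms C5, O4, C9 and C6 form a ring of four atoms. The product is an open chain: new in it are a ketone at C5 and an aldehyde at C9, with O4 as the aldehyde's carbonyl oxygen, and C6 now bears the acetyl group, the amino group and one hydrogen.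

The geometries come from B3LYP-D3(BJ)/def2-SVP; the barriers, electronic energies in the gas phase, count from the minimum at the reactant end of the path. +3.7 kcal/mol: by so much this step's barrier moves from B3LYP-D3(BJ)/def2-SVP, 72.4 kcal/mol, to ωB97M-V/def2-TZVP, 76.1 kcal/mol. Of its class 107 steps are computed alike: for them that move has a median of +3.0 kcal/mol, and eight of ten lie between +0.7 kcal/mol and +5.0 kcal/mol: this step lies inside that span. For a next step of this class computed alike, add the class's median to its barrier at B3LYP-D3(BJ)/def2-SVP and allow 2.3 kcal/mol either way for the barrier at ωB97M-V/def2-TZVP: it held in eight of ten or more of these steps. 3.7 kcal/mol is this step's miss with nothing added, 0.7 kcal/mol its miss with the median added (72.4 kcal/mol gives 75.4 kcal/mol, against 76.1 kcal/mol at ωB97M-V/def2-TZVP); the second is within the allowance. This step is one of the 107 steps counted.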